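`O=[S@@:7]1[O:1][CH2:9][CH:5]=[CH:4][C@H:3]1c1cccc(Cl)c1`

In the six-membered ring of the sultine, C3 carries a hydrogen and a meta-chlorophenyl group, C9 is a methylene carbon bonded to O1, and S7 carries an exocyclic oxygen beside its ring bonds to O1 and C3: `O=[S@@:7]1[O:1][CH2:9][CH:5]=[CH:4][C@H:3]1c1cccc(Cl)c1>>O=[S:7]=[O:1].Clc1cccc(/[CH:3]=[CH:4]/[CH:5]=[CH2:9])c1`.

The step drawn here, read from left to right, is a retro-hetero-Diels-Alder loss of sulfur dioxide from a sultine to a diene.

The left side is one molecule, `O=[S@@:7]1[O:1][CH2:9][CH:5]=[CH:4][C@H:3]1c1cccc(Cl)c1`, whose ring runs through S7, O1, C9, C5, C4 and C3 and closes back on S7, with a double bond between C4 and C5 and stereocentres at S7 and C3. The right side holds two molecules. One is sulfur dioxide, `O=[S:7]=[O:1]`, made up of S7, O1 and the exocyclic oxygen; the other is the open-chain diene `[CH2:9]=[CH:5]/[CH:4]=[CH:3]/c1cccc(Cl)c1`, a four-carbon chain of C3, C4, C5 and C9 with the meta-chlorophenyl group on C3 and a methylene end at C9. Two bonds break: C3-S7 is lost at one end of the chain, and C9-O1 breaks at the other. On the product side, C3-C4 rises to a double bond, drawn trans, and C5-C9 rises to a double bond, while C4-C5 drops to a single bond. O1-S7 rises to a double bond, and sulfur ends with two doubly bonded oxygens. The stereocentres at C3 and S7 are absent from the products as drawn.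

One set of geometries, optimised at B3LYP-D3(BJ)/def2-SVP, serves both levels; electronic energies in the gas phase are used throughout; reaction energies are differences between the separate, relaxed molecules of the two sides. For this step the calculation gives a reaction energy of 11.5 kcal/mol at B3LYP-D3(BJ)/def2-SVP and of 0.5 kcal/mol at B3LYP-D3(BJ)/def2-TZVP; the shift is -11.0 kcal/mol. Among the 326 steps counted for this class, the median shift is -10.8 kcal/mol and eight of ten fall between -11.6 kcal/mol and -10.1 kcal/mol; this step, one of those counted, lies inside that span. As to a further step of the class, take 10.8 kcal/mol off its reaction energy at B3LYP-D3(BJ)/def2-SVP to estimate the one at B3LYP-D3(BJ)/def2-TZVP, usually to within 0.8 kcal/mol (how far that span reaches from its median); such a margin covers the move from one level to the other and says nothing of the error left at the second. Applied to this step, the rule turns 11.5 kcal/mol into 0.7 kcal/mol (less 10.8 kcal/mol); the value computed at B3LYP-D3(BJ)/def2-TZVP is 0.5 kcal/mol, a gap of 0.2 kcal/mol, inside the margin.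

How often such an estimate holds was counted on some computed cases of the class; for further cases it may hold less often.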